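On the left stand two molecules. The azide `N#Cc1ccc([N:6]=[N+:3]=[N-:5])cc1` has its three nitrogens in a row, N6, N3 and N5, with the formal positive charge on N3 and the formal negative charge on N5. N6 carries a benzene ring, and a cyano group sits on that ring para to the nitrogen. The alkene `CO/[CH:1]=[CH:8]/C` has its double bond between C1 and C8: C1 carries the methoxy group, C8 carries the methyl group, and each of the two keeps one hydrogen.

Drawn as a whole, the step is `N#Cc1ccc([N:6]=[N+:3]=[N-:5])cc1.CO/[CH:1]=[CH:8]/C>>CO[C@H:1]1[N:5]=[N:3][N:6](c2ccc(C#N)cc2)[C@@H:8]1C`. The step drawn here, read from left to right, is a 1,3-dipolar cycloaddition of an azide to an alkene.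

Reading the two sides against each other, two bonds form: N6-C8 and N5-C1. They tie both ends of the azide to the two alkene carbons, so a ring closes. The product holds a ring of five atoms, C1, N5, N3, N6 and C8, with the methoxy group on C1, the methyl group on C8 and the aryl ring on N6. C8-C1 drops to a single bond, N6-N3 drops to a single bond as well, and N3-N5 is drawn double on both sides.

Two conventions apply to all that comes now. The setting, unless another is named: electronic energy, B3LYP-D3(BJ)/def2-SVP, the gas phase, with a barrier measured from the complex of the two partners. Bond orders are Wiberg bond orders in the IAO basis and charges are IAO charges.

How far apart do N6 and C8 stand, and N5 and C1, near the start of the stretch? At 2% of the stretch of the path in which the bonds change, the electronic energy at B3LYP-D3(BJ)/def2-SVP in the gas phase is 11.8 kcal/mol above the complex of the two partners, with N6-C8 at 2.54 Å (bond order 0.05), N5-C1 at 2.63 Å (0.05).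

Where does the transition state lie? The transition state is reached at 42% of the stretch of the path in which the bonds change.

How far have the bond changes come at that saddle point? Judged by how far the bond changes have come at the transition state, 34% on average (under 40% early, over 60% late), the transition state is early; the per cent of the stretch says where it lies on the way, which is another measure.

What separates N6 from C8, and N5 from C1, at the saddle point? At 42% of the stretch of the path in which the bonds change, the electronic energy at B3LYP-D3(BJ)/def2-SVP in the gas phase is 20.0 kcal/mol above the complex of the two partners, with N6-C8 at 2.17 Å (bond order 0.30), N5-C1 at 2.17 Å (0.34).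

How high is the barrier? The computed climb comes to a barrier of 20.0 kcal/mol in electronic energy above the complex of the two partners at B3LYP-D3(BJ)/def2-SVP in the gas phase. Beside it stands a barrier of 25.6 kcal/mol in electronic energy above the complex of the two partners at ωB97M-V/def2-TZVP//B3LYP-D3(BJ)/def2-SVP in the gas phase. The path runs in one stage.

Past the barrier, what do the distances N6-C8 and N5-C1 come to? At 97% of the stretch of the path in which the bonds change, the electronic energy at B3LYP-D3(BJ)/def2-SVP in the gas phase is 12.2 kcal/mol below the complex of the two partners, with N6-C8 at 1.62 Å (bond order 0.87), N5-C1 at 1.57 Å (0.90).

The point at 97% of that stretch is not the path's end: its energy stands 10.9 kcal/mol above the minimum at the product end of the path. The calculation gives a reaction energy of -23.1 kcal/mol in electronic energy between the minima at the two ends of the path at B3LYP-D3(BJ)/def2-SVP in the gas phase.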